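`Clc1ccc([C:4]#[N+:3][S-:6])cc1.c1csc([CH:7]=[CH2:8])n1`

C4 of `Clc1ccc([C:4]#[N+:3][S-:6])cc1` carries a chlorophenyl ring and is joined by a triple bond to N3, which has a formal positive charge. N3 also holds S6, which has a formal negative charge and no other substituent. The three-atom chain therefore ends in an aryl-bearing carbon on one side and a bare sulfur on the other. In `c1csc([CH:7]=[CH2:8])n1` the alkene links C7, which bears a thiazole ring at the ring carbon between sulfur and nitrogen, to C8, a bare methylene end. Either end of the chain can meet either alkene carbon, and two pairings exist. Whichever pairing is taken, the product holds a five-membered ring, with three atoms from the first molecule and two from the second.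

On the substituted carbon at sulfur path, C4-C8 and S6-C7 form: `Clc1ccc([C:4]#[N+:3][S-:6])cc1.c1csc([CH:7]=[CH2:8])n1>>Clc1ccc([C:4]2=[N:3][S:6][C@H:7](c3nccs3)[CH2:8]2)cc1`. On the substituted carbon at carbon path, C4-C7 and S6-C8 form: `Clc1ccc([C:4]#[N+:3][S-:6])cc1.c1csc([CH:7]=[CH2:8])n1>>Clc1ccc([C:4]2=[N:3][S:6][CH2:8][C@H:7]2c2nccs2)cc1`. On both paths C4-N3 drops to a double bond and C7-C8 drops to a single bond. The product of the substituted carbon at sulfur path has the thiazole ring on the carbon bonded to S6; that of the other path has it on the carbon bonded to C4.

From the structures alone, the forecaster reasoned that C4 would be the electrophilic end of the dipole and S6 the nucleophilic end. It expected C8 to hold the larger orbital coefficient in the occupied frontier orbital of the alkene. The forecaster thought that C7 would better stabilise a forming partial charge through conjugation with the thiazole ring. Pairing C4 with C8 should join the two largest coefficients, and pairing S6 with C7 should place the soft sulfur on the carbon that would delocalise that charge. The opposite pairing was thought to be electronically mismatched. The forecaster expected that the substituted carbon at sulfur path would have the lower barrier, and it guessed a size for the gap between the two barriers.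

Unless something else is named, an energy here is an electronic energy at ωB97M-V/def2-TZVP on geometries from B3LYP-D3(BJ)/def2-SVP in the gas phase, and a barrier is counted from the separated molecules. The blind forecast that the substituted carbon at sulfur path would have the lower barrier does not hold: the barrier in electronic energy above the separated molecules at ωB97M-V/def2-TZVP//B3LYP-D3(BJ)/def2-SVP in the gas phase on the substituted carbon at carbon path, 5.3 kcal/mol, is lower than that on the substituted carbon at sulfur path, 7.4 kcal/mol. Concerning the margin, the blind forecast of 2.5 kcal/mol for the gap by which the substituted carbon at sulfur path would lie below the other, both barriers taken in electronic energy above the separated molecules at ωB97M-V/def2-TZVP//B3LYP-D3(BJ)/def2-SVP in the gas phase, came out 4.6 kcal/mol too large.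

Between the two paths, the barrier in electronic energy above the separated molecules at ωB97M-V/def2-TZVP//B3LYP-D3(BJ)/def2-SVP in the gas phase of the substituted carbon at carbon path lies 2.1 kcal/mol below that of the substituted carbon at sulfur path. The substituted carbon at carbon path is favoured over the substituted carbon at sulfur path, of the paths computed.

How far have the forming bonds come at each saddle point? Bond orders are Wiberg bond orders in the IAO basis, at B3LYP-D3(BJ)/def2-SVP. The transition state is early in both paths. For the pairing of C4 with C8 and of S6 with C7, C4-C8 stands at 29% of its change in bond order at the transition state of the substituted carbon at sulfur path, and S6-C7 stands at 21% of its change in bond order. For the pairing of C4 with C7 and of S6 with C8, C4-C7 stands at 28% of its change in bond order at the transition state of the substituted carbon at carbon path, and S6-C8 stands at 34% of its change in bond order. Setting the two saddle points side by side, the mean share of their change in bond order that the two forming bonds have made at the transition state of the substituted carbon at sulfur path, 25%, is smaller than that at the transition state of the substituted carbon at carbon path, 31%. On the balance between the two forming bonds, the synchronicity at the transition state of the substituted carbon at carbon path, 0.90, is larger than that at the transition state of the substituted carbon at sulfur path, 0.83.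

The two products come next. The reaction energy in electronic energy between the separate, relaxed molecules of the two sides at ωB97M-V/def2-TZVP//B3LYP-D3(BJ)/def2-SVP in the gas phase on the substituted carbon at sulfur path, -51.1 kcal/mol, and that on the substituted carbon at carbon path, -51.6 kcal/mol, are about the same. A second pair of barriers comes from the method behind the geometries: the barrier in electronic energy above the separated molecules at B3LYP-D3(BJ)/def2-SVP in the gas phase on the substituted carbon at sulfur path, 2.1 kcal/mol, is higher than that on the substituted carbon at carbon path, 0.8 kcal/mol.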